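A: On seeing `C=C[C:3](=[CH2:4])[CH2:6][CH2:1][NH2:5]` next to `C=C[C:3](=[CH2:6])[CH3:4]` and `[CH2:1]=[NH:5]`, the forecaster thought of a fragmentation through a ring of six reacting atoms. H5, N5, C1, C6, C3 and C4 make up that ring.

B: Let me read the bonds off the drawing. H5 sits on N5 in the amine. N5-H5 breaks and C4-H5 forms. C6-C1 breaks, which cuts the chain into two molecules. C1-N5 rises to a double bond. C6-C3 rises to a double bond, and C3-C4 drops to a single bond.

A: Yes. The vinyl group on C3 is there in the reactant and in the hydrocarbon product alike.

B: How did the forecaster get from that to a height for the barrier?

A: The forecaster reasoned that conjugation would be neither won nor lost across the step. It thought the three-carbon unit would share its electrons somewhat at the saddle point. It reasoned that an amine hydrogen should be cheaper to hand over than one on carbon. It also expected the nitrogen lone pair to help the imine double bond along as the chain bond stretched.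

B: Those arguments all push one way. What stood against them?

A: The forecaster judged that the step would cost energy overall, with a net loss of bonding. It argued that a one-molecule fragmentation of this kind should be demanding.

B: And the look of the transition state?

A: The forecaster inferred that an energy-consuming step should have a late, product-like saddle point. It pictured H5 a good way over to C4 by then. It expected the chain bond to be strongly stretched and the bond from nitrogen to hydrogen to be clearly broken. Its two guessed lengths would follow from that image.

B: Then start with geometry. Where does the hydrogen begin?

A: The optimised amine has an N5-H5 distance of 1.02 Å at the reactant end of the path. For the bond that takes up the hydrogen, the saddle point shows a C4-H5 distance of 1.35 Å at the transition state, and the forecast of 1.40 Å for C4-H5 was 0.05 Å too long, which counts as a hit.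

B: What about the carbon-carbon bond that is cut?

A: It starts from a C6-C1 distance of 1.55 Å at the reactant end of the path. At the top of the path the calculation finds a C6-C1 distance of 2.11 Å at the transition state. On that stretch, the forecast of 2.12 Å for C6-C1 was 0.01 Å too long, which counts as a hit.

B: Lengths alone leave open how far each bond has come. Which measure do you use?

A: A convention comes with it: by bond order is meant the Wiberg bond order in the IAO basis, by charge the IAO charge, at B3LYP-D3(BJ)/def2-SVP. By that measure, C4-H5 has made 51% of its change in bond order at the transition state, and N5-H5 has made 55% of its change in bond order.

B: And the chain bond?

A: C6-C1 has made 55% of its change in bond order. Across the set, on average the three forming and breaking bonds stand at 54% of their change in bond order.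

B: That brings us to the position of the saddle point on the path.

A: The blind forecast that the transition state would be late does not hold: this is a central transition state.

B: How do you count the energies?

A: One convention throughout: energies are given in electronic energy at M06-2X/def2-TZVP//B3LYP-D3(BJ)/def2-SVP in the gas phase, unless something else is named, and a barrier is counted from the minimum at the reactant end of the path. Between its two ends the step has a reaction energy of 17.4 kcal/mol in electronic energy between the minima at the two ends of the path at M06-2X/def2-TZVP//B3LYP-D3(BJ)/def2-SVP in the gas phase.

B: How high is the climb?

A: The computed path has a barrier in electronic energy above the minimum at the reactant end of the path at M06-2X/def2-TZVP//B3LYP-D3(BJ)/def2-SVP in the gas phase that comes to 48.3 kcal/mol. As to that height, the blind forecast of 44.0 kcal/mol for the barrier in electronic energy above the minimum at the reactant end of the path at M06-2X/def2-TZVP//B3LYP-D3(BJ)/def2-SVP in the gas phase was 4.3 kcal/mol too low.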